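Start at the reactant end of the path, before any bond has started to change. The reaction as drawn is `[CH:2]#[N+:5][CH2-:9].CO/[CH:3]=[CH:6]/[N+](=O)[O-]>>CO[C@@H:3]1[CH:2]=[N:5][CH2:9][C@H:6]1[N+](=O)[O-]`. As drawn, from left to right, this step is a 1,3-dipolar cycloaddition of a nitrile ylide to an alkene. A synthetic chemist starts by tracing each atom across the arrow. Take the partners in turn. At this end of the path, neither partner has a new bond to the other.

One partner, `[CH:2]#[N+:5][CH2-:9]`, is a chain of three atoms: C2, N5 and C9. C2 carries one hydrogen and is joined to N5 by a triple bond. N5 carries the formal positive charge. C9 is a methylene end with the formal negative charge, joined to N5 by a single bond. This chain has no substituent at all: its two carbon ends bear hydrogen and nothing else.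

The other partner, `CO/[CH:3]=[CH:6]/[N+](=O)[O-]`, is an alkene with a different group on each of its two carbons. C3 bears one hydrogen and a methoxy group, attached through oxygen. C6 bears one hydrogen and a nitro group, attached through nitrogen. That nitro nitrogen is a separate atom from N5, and it has formal charges of its own.

Now read the product against these two. The product `CO[C@@H:3]1[CH:2]=[N:5][CH2:9][C@H:6]1[N+](=O)[O-]` is a five-membered ring made of C3, C2, N5, C9 and C6. Two bonds form between the partners. C2-C3 forms, linking the triple-bonded end of the ylide to the methoxy carbon. C9-C6 forms, linking the methylene end to the nitro carbon. C3-C6 drops to a single bond. The carbon-nitrogen triple bond of the ylide appears in the product as a carbon-nitrogen double bond, and the formal charges of the chain are gone. Both partners end up whole in the one product, and no atom is lost.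

The groups stay where they started. C3 is now joined to the methoxy oxygen, C2, C6 and one hydrogen. C6 is joined to the nitro nitrogen, C9, C3 and one hydrogen. The methoxy and nitro groups therefore stand on neighbouring ring carbons, and both of these carbons are drawn as stereocentres. C9 is a ring methylene between N5 and C6.

At B3LYP-D3(BJ)/def2-SVP in the gas phase: electronic energies, counted from the complex of the two partners; a bond's progress is the share made of its change in Wiberg bond order between the path's two ends. This step's barrier is 8.2 kcal/mol and its reaction energy -55.1 kcal/mol. At the saddle point C2-C3 measures 2.14 Å (bond order 0.36) and C9-C6 measures 2.70 Å (bond order 0.16). There the two forming bonds have come 26% of their way on the mean; in its class, 166 steps computed alike, the median is 23% and eight of ten lie between 17% and 27%: this step lies at the upper edge of that span, within a point of its end. Halved at the median of their reaction energies, -61.9 kcal/mol, these steps show a median of 22% at the saddle points of the more downhill half and of 24% in the other half: in this class the bonds have come less far at the saddle points of the more downhill steps; this step is of the less downhill half. Beside two other classes computed alike, from the most downhill on, each with its median reaction energy and the median of how far the bonds have come at its saddle points: this step's class, 166 steps: -61.9 kcal/mol, 23%; a hetero-Diels-Alder reaction of a heterodiene with an alkene, 165 steps: -29.0 kcal/mol, 35%; a [2+2] cycloreversion of a beta-lactam to an alkene and an isocyanate, 34 steps: +13.8 kcal/mol, 66%. In this step's class the bonds have come within 6 points of the class's median in eight of ten or more of the steps: so much to allow for on a next step of the class; less far the more downhill that next step is. For steps of this kind the more reliable ωB97M-V/def2-TZVP puts the reaction energy about 8 kcal/mol lower than B3LYP-D3(BJ)/def2-SVP does, which would make it about -63 kcal/mol for this step. At ωB97M-V/def2-TZVP the median reaction energy for this step's class would be about -70 kcal/mol in place of -61.9 kcal/mol.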